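In `C[N:1]([CH:6]=[O:7])[Si:5](C)(C)C>>C/[N:1]=[CH:6]/[O:7][Si:5](C)(C)C` Si5-O7 forms and Si5-N1 breaks, while N1-C6 rises to a double bond and C6-O7 drops to a single bond. The trimethylsilyl group moves from nitrogen to oxygen within one molecule, and O7 and N1 are both bonded to C6.

Before anything is claimed about a substituent, the second molecule has to be on the table: `C[N:1]([C:6](C1OCCO1)=[O:7])[Si:5](C)(C)C>>C/[N:1]=[C:6](\C1OCCO1)[O:7][Si:5](C)(C)C`. The labelled atoms are the same, and the hydrogen on C6 has been replaced by a 1,3-dioxolan-2-yl group. Nothing else differs. The group therefore stands on C6 itself, an atom that forms and breaks no bond outright and changes bond orders alone. It is next to O7 and N1, the two atoms between which silicon moves.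

What has to be known? Does a group in that position alter the barrier at all? If it does, can the two transition states be told apart at the bonds to silicon, at the charge on O7, or at the place where the step ends?

The barrier comes first, and any energy needs its convention stated: what follows is electronic energy at ωB97M-V/def2-TZVP on geometries from B3LYP-D3(BJ)/def2-SVP in the gas phase wherever nothing else is named, with each barrier counted from the reactant at its lowest located minimum. In the calculation, from the hydrogen member to the 1,3-dioxolan-2-yl member the barrier in electronic energy above the reactant at its lowest located minimum at ωB97M-V/def2-TZVP//B3LYP-D3(BJ)/def2-SVP in the gas phase goes down by 1.9 kcal/mol, from 18.8 kcal/mol to 16.9 kcal/mol.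

One pair of barriers says nothing yet about the atoms, and the terms for those atoms need defining too: the charges are IAO charges and the bond orders are of Wiberg's kind, in the IAO basis, at B3LYP-D3(BJ)/def2-SVP. The group is attached one atom away from both ends of the silicon shift. Has Si5-O7, the new bond, come equally far in the two molecules? And what of Si5-N1, the bond being given up? The two members are about the same in the share of its change in bond order that Si5-O7 has made, the share of its change in bond order that Si5-N1 has made, the charge on Si5 and the charge on N1, all at the transition state.

Next comes O7, the atom receiving silicon and a direct neighbour of the substituted carbon. What charge does it carry at the saddle point? The charge on O7 at the transition state of the hydrogen member, -0.52 e, is more positive than that at the transition state of the 1,3-dioxolan-2-yl member, -0.55 e.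

Where on the path do the two saddle points stand? The transition state is central in both members.

A sceptic also looks at the far end of the step, where silicon sits on oxygen and N1-C6 is drawn as a double bond. How do the two products stand against their reactants? The reaction energy in electronic energy between the separate, relaxed molecules of the two sides at ωB97M-V/def2-TZVP//B3LYP-D3(BJ)/def2-SVP in the gas phase for the hydrogen member, 1.6 kcal/mol, is lower than that for the 1,3-dioxolan-2-yl member, 2.9 kcal/mol.

One check remains: how do the two barriers stand at the method that supplied the geometries? The barrier in electronic energy above the reactant at its lowest located minimum at B3LYP-D3(BJ)/def2-SVP in the gas phase for the hydrogen member, 21.4 kcal/mol, is higher than that for the 1,3-dioxolan-2-yl member, 18.8 kcal/mol.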